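Which groups sit at the reacting atoms in `C[C:4](=[O:10])[CH:8]=[C:1]=[O:3].COC[C:7]#[CH:5]>>COC[c:7]1[o:10][c:4](C)[cH:8][c:1](=[O:3])[cH:5]1`? In `C[C:4](=[O:10])[CH:8]=[C:1]=[O:3]`, a methyl group sits on the carbonyl carbon C4, whose oxygen is O10. C4 is joined to C8, a carbon with one hydrogen, and a double bond joins C8 to the ketene carbon C1, which carries O3. In `[CH:5]#[C:7]COC`, C7 bears a methoxymethyl group, C5 bears one hydrogen, and a triple bond joins the two.

As drawn, from left to right, this step is a [4+2] cycloaddition of an alpha-oxoketene with an alkyne to a 4H-pyran-4-one.

What stands on the right? The product `COC[c:7]1[cH:5][c:1](=[O:3])[cH:8][c:4](C)[o:10]1` is one molecule with a six-membered ring, one member of which is oxygen. Its ring runs O10, C4, C8, C1, C5, C7, with O3 outside the ring on C1.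

Which bonds are new? O10-C7 forms, joining the carbonyl oxygen to the carbon with the methoxymethyl group. C1-C5 forms, joining the ketene carbon to the alkyne carbon with the hydrogen.

Which bonds are gone? As drawn, no pair of atoms loses its bond outright.

What becomes of the multiple bonds? O10-C4 drops to a single bond, and C8-C1 drops to a single bond. C4-C8 rises to a double bond. C7-C5, triple on the left, is a double bond in the ring.

By reaction energy is meant the difference between the separate, relaxed molecules of the two sides; both levels are run on one set of geometries, from B3LYP-D3(BJ)/def2-SVP; electronic energies in the gas phase are used throughout.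

This step's reaction energy is -59.5 kcal/mol at B3LYP/def2-SVP and -65.6 kcal/mol at B3LYP-D3(BJ)/def2-SVP, a shift of -6.1 kcal/mol.

Among the 277 steps counted for this class, the same change of level shifts the reaction energy by -6.0 kcal/mol in the median, by -7.2 kcal/mol to -4.8 kcal/mol in eight of ten; this step is among those counted and lies inside that span.

As to a further step of the class, take 6.0 kcal/mol off the value at B3LYP/def2-SVP, and the result estimates its reaction energy at B3LYP-D3(BJ)/def2-SVP, with a margin of 1.2 kcal/mol, that span's farthest reach from its median; such a margin covers the move from one level to the other and says nothing of the error left at the second.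

On this step: -59.5 kcal/mol less 6.0 kcal/mol gives -65.5 kcal/mol; the calculation at B3LYP-D3(BJ)/def2-SVP has -65.6 kcal/mol, 0.1 kcal/mol away, inside the margin.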